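`COC(=O)[C:1](/[CH:8]=[CH:4]/C(=O)N(C)C)=[N+:7]=[N-:2]`

Which bonds change across this step, what is each molecule, and what stands at the reacting atoms?

The methyl ester group sits on C1, which also carries the diazo unit of N7 and N2, and the dimethylamide group sits on C4, which bears one hydrogen, while C8, with its own hydrogen, links C1 to C4: `COC(=O)[C:1](/[CH:8]=[CH:4]/C(=O)N(C)C)=[N+:7]=[N-:2]>>COC(=O)[C:1]1=[CH:8][C@H:4](C(=O)N(C)C)[N:2]=[N:7]1`. As drawn, from left to right, this step is a 1,5-electrocyclisation of a vinyldiazo compound to a 3H-pyrazole.

The reactant is an open chain, with the double bond between C8 and C4 drawn trans, a formal positive charge on N7 and a formal negative charge on N2. The product is a neutral five-membered ring. The one new bond is C4-N2, which closes that ring by joining the terminal nitrogen of the diazo unit to the carbon that bears the amide. No bond is drawn as broken outright. C4-C8 drops to a single bond, and C8-C1 rises to a double bond. The carbon-nitrogen bond of the diazo unit is drawn double in the reactant and single in the product. C4 ends with four different neighbours, namely hydrogen, the amide carbonyl carbon, C8 and N2, and the product is drawn with one configuration at this new stereocentre.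

One set of geometries, optimised at B3LYP-D3(BJ)/def2-SVP, serves both levels; a reaction energy is the difference between the reactant and the product, each at its lowest located minimum; all energies are electronic energies in the gas phase. The reaction energy of this step is 7.0 kcal/mol at B3LYP/def2-SVP, 6.1 kcal/mol at B3LYP-D3(BJ)/def2-SVP; that is a shift of -0.9 kcal/mol. Among the 97 steps counted for this class, the median shift is +0.4 kcal/mol and eight of ten fall between 0.0 kcal/mol and +0.7 kcal/mol; this step, one of those counted, lies under that span. On a further step of the class, the estimate of the reaction energy at B3LYP-D3(BJ)/def2-SVP is the value at B3LYP/def2-SVP plus 0.4 kcal/mol, allowing 0.4 kcal/mol, that span's farthest reach from its median; the margin is on the shift between the two levels alone, not on how accurate either level is. Applied to this step, the rule turns 7.0 kcal/mol into 7.4 kcal/mol (plus 0.4 kcal/mol); the calculation at B3LYP-D3(BJ)/def2-SVP has 6.1 kcal/mol; 1.3 kcal/mol apart, outside the margin. With the geometries unchanged, a better level, ωB97M-V/def2-TZVP, gives this step a reaction energy of -2.2 kcal/mol. Whether the step is uphill or downhill therefore depends on the level.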